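In `C(n1cc(cn1)C(=O)c1c(Cl)ccc([c:1]1)OC[CH:5]=[CH2:2])(N)=O>>c12ccc(c([c:1]1[CH2:2][CH:5]CO2)C(=O)c1cnn(C(=O)N)c1)Cl`, one bond has to form, C2-C1, and none has to break. C2-C5, the double bond of the allyl group, turns into a single bond. In kind, the step is a six-membered ring closure by an aryl radical on an allyl group. C1 is the ring carbon that carries the unpaired electron and bears no hydrogen; its two ring neighbours hold the allyl ether oxygen and the ketone carbonyl. The carbonyl links this ring to a pyrazole with a carboxamide group on nitrogen, and the chlorine stands on the ring carbon next to the one bearing the carbonyl. C2 is the terminal methylene of the allyl group, and C5 is its neighbour, joined to the methylene that bears the oxygen. In the product, C2 is bonded to C1 and the unpaired electron sits on C5, inside the new ring.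

How close do C2 and C1 come at the transition state, and what happens to C2-C5 there? The transition state shows C2-C1 at 2.34 Å at the saddle point, against C2-C1 measuring 1.51 Å at the product end. The allyl double bond shows C2-C5 of length 1.32 Å in the path's first minimum, C2-C5 measuring 1.35 Å at the transition state and C2-C5 measuring 1.48 Å at the product end.

How high is the barrier, and where does the step finish? For the energies, the zero is the starting minimum, with gas-phase free energy (low modes treated after Grimme, 1 atm and 298 K). The source of both geometries and energies is OrbMol v2 (a neural network potential). The closure has a 4.7 kcal/mol barrier. The calculation places the step at a reaction energy of -38.4 kcal/mol from one end of the path to the other. The barrier belongs to one starting conformer. The potential approximates ωB97M-V with def2-TZVPD.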